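`[CH2:8]=[S+:9][O-:3].O=[N+]([O-])c1ccc([C:4]#[CH:2])cc1>>O=[N+]([O-])c1ccc([C:4]2=[CH:2][CH2:8][S:9][O:3]2)cc1`

`[CH2:8]=[S+:9][O-:3].FC(F)(F)[C:4]#[CH:2]>>FC(F)(F)[C:4]1=[CH:2][CH2:8][S:9][O:3]1`

The pair shown is made of two reactions of a single class: each time, from left to right as drawn, a 1,3-dipolar cycloaddition of a sulfine (a thiocarbonyl oxide) to an alkyne.

The 4-nitrophenyl member and the trifluoromethyl member start from the same sulfine on the left-hand side: a methylene carbon C8 double-bonded to a positively charged sulfur S9, which carries a negatively charged oxygen O3. Its partner in each case is a terminal alkyne, with C2 bearing hydrogen and C4 bearing the group. On the right-hand side each member has one molecule, a five-membered ring running C4, C2, C8, S9, O3 and back to C4. Two bonds form, C8-C2 and O3-C4, and they close that ring. C8-S9 drops to a single bond. The triple bond C2-C4 is gone, and a double bond stands between those two atoms in the ring. The charges drawn on S9 and O3 are gone as well. The changed group sits directly on C4, an atom whose bonds change, on both sides of the arrow. In the 4-nitrophenyl member, C4 holds a benzene ring, with the nitro group at the ring position opposite C4. In the trifluoromethyl member, C4 holds one carbon bearing three fluorines. On the right-hand side the group stands on the ring carbon bonded to O3.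

Two reaction energies within 1.0 kcal/mol of each other are too close to call; otherwise the more negative one is named as the lower; reactants and products keep the structures optimised at B3LYP-D3(BJ)/def2-SVP, at whichever level their energy is computed; gas phase and electronic energy are common to the four reaction energies; both reaction energies are defined alike: the difference between the separate, relaxed molecules of the two sides, with the left-hand side subtracted.

At B3LYP-D3(BJ)/def2-SVP the reaction energy of the 4-nitrophenyl member is -66.7 kcal/mol and that of the trifluoromethyl member -69.7 kcal/mol; the difference comes to 3.0 kcal/mol, and the lower value belongs to the trifluoromethyl member.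

The reaction energies at ωB97M-V/def2-TZVP are -53.3 kcal/mol (the 4-nitrophenyl member) and -56.5 kcal/mol (the trifluoromethyl member), so that the trifluoromethyl member lies 3.2 kcal/mol lower.

On paper, the trifluoromethyl member's reaction forwards and the 4-nitrophenyl member's backwards add up to an exchange, whose energy is the trifluoromethyl member's reaction energy less the 4-nitrophenyl member's.

As the level changes, the 4-nitrophenyl member's reaction energy shifts by +13.4 kcal/mol, the trifluoromethyl member's by +13.2 kcal/mol: the difference goes from -3.0 kcal/mol to -3.2 kcal/mol, a change of 0.2 kcal/mol.

Within the class (617 counted pairs from 500 reactions), by size, reaction energies shift by 11.7 kcal/mol in the median and differences change by 0.6 kcal/mol; eight in ten differences change by no more than 1.9 kcal/mol; of 470 pairs with a lower member at B3LYP-D3(BJ)/def2-SVP, that member is still the lower at ωB97M-V/def2-TZVP in 400, the other one in none, and the call is too close in 70; the pairs counted for the class include this pair.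

For one more pair from the class, the difference at B3LYP-D3(BJ)/def2-SVP serves as the estimate at ωB97M-V/def2-TZVP, to within 1.9 kcal/mol eight times out of ten; the lower member stays the lower in 400 of 470 pairs that can be ranked; one reaction energy alone shifts by 11.7 kcal/mol in the median, at least double the 0.6 kcal/mol of a difference; the 1.9 kcal/mol reflects how the differences scatter, not how accurate either level is.

This pair's own difference changes by 0.2 kcal/mol between the two settings, within the rule's 1.9 kcal/mol; the trifluoromethyl member stays the lower member, at B3LYP-D3(BJ)/def2-SVP and at ωB97M-V/def2-TZVP.

How often such an estimate holds was counted on some computed cases of the class; for further cases it may hold less often.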